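`FC(F)(F)[C:3]#[N+:9][O-:5].C/[CH:4]=[CH:1]\CO>>C[C@H:4]1[O:5][N:9]=[C:3](C(F)(F)F)[C@H:1]1CO`

`FC(F)(F)[C:3]#[N+:9][O-:5].C/[CH:4]=[CH:1]\Cl>>C[C@@H:4]1[O:5][N:9]=[C:3](C(F)(F)F)[C@@H:1]1Cl`

As drawn, from left to right, either reaction is a 1,3-dipolar cycloaddition of a nitrile oxide to an alkene.

What stays the same in both reactions is the nitrile oxide and the set of atoms that react. In the nitrile oxide, C3 carries a trifluoromethyl group and is triply bonded to N9, which bears a formal positive charge and is joined to O5, which bears a formal negative charge. Its partner in each reaction is an alkene with a double bond between C4 and C1, and C4 carries a methyl group in both, cis to the group on C1. The one group that is changed sits on C1: the hydroxymethyl member has a hydroxymethyl group there, the chloro member a chlorine atom. C1 is itself an atom that gains a bond, so the change stands directly on a reacting atom. In both reactions two bonds form, C3-C1 and O5-C4. C1-C4 drops to a single bond, and C3-N9, triple in the nitrile oxide, is drawn double in the product. Each product is an isoxazoline, a ring of five atoms, O5, N9, C3, C1 and C4, with the trifluoromethyl group on C3, the methyl group on C4, and the hydroxymethyl group or the chlorine atom on C1.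

Which barrier is the lower is said only for gaps over 1.0 kcal/mol; for either member a barrier is the height above the separated molecules; electronic energy and the gas phase hold for every barrier here; no structure is optimised anew for either level: the geometries are those of B3LYP-D3(BJ)/def2-SVP.

At B3LYP-D3(BJ)/def2-SVP one finds a barrier of 5.9 kcal/mol for the hydroxymethyl member and of 8.8 kcal/mol for the chloro member: the two lie 2.9 kcal/mol apart, and the hydroxymethyl member has the lower barrier.

The hydroxymethyl member comes to a barrier of 7.9 kcal/mol at B3LYP-D3(BJ)/def2-TZVP, the chloro member to one of 11.9 kcal/mol; the gap is 4.0 kcal/mol, and the lower barrier is the hydroxymethyl member's.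

The hydroxymethyl member's barrier moves by +2.0 kcal/mol from B3LYP-D3(BJ)/def2-SVP to B3LYP-D3(BJ)/def2-TZVP, the chloro member's by +3.1 kcal/mol; taken as the chloro member's barrier less the hydroxymethyl member's, the gap is +2.9 kcal/mol at B3LYP-D3(BJ)/def2-SVP and +4.0 kcal/mol at B3LYP-D3(BJ)/def2-TZVP, a move of 1.1 kcal/mol.

Over 781 counted pairs, made of 884 reactions of this class, a single barrier moves by a median of 2.8 kcal/mol, the gap of a pair by a median of 0.3 kcal/mol, signs left aside; eight of ten gaps keep within 0.7 kcal/mol; the order that is called at B3LYP-D3(BJ)/def2-SVP, in 445 pairs, stands at B3LYP-D3(BJ)/def2-TZVP in 378, is turned round in none and is too close to call in 67; this pair is among those counted.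

With a further pair of the class in view, the gap at B3LYP-D3(BJ)/def2-TZVP is usually found within 0.7 kcal/mol of the gap at B3LYP-D3(BJ)/def2-SVP; against a gap's 0.3 kcal/mol, a barrier's own median move is 2.8 kcal/mol: twice as much or more; how true either level is lies outside these numbers.

This pair's own move of the gap, 1.1 kcal/mol, lies beyond the 0.7 kcal/mol of eight in ten; and the order stands: the lower barrier is the hydroxymethyl member's at B3LYP-D3(BJ)/def2-SVP and at B3LYP-D3(BJ)/def2-TZVP.

How often such an estimate holds was counted on some computed cases of the class; for further cases it may hold less often.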